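Which groups sit on the reacting atoms of this step, drawn as `Cl[B-:4](Cl)([CH2:3][CH:2]=[CH2:1])[N+:7](C1CCC1)=[CH2:8]>>Cl[B:4](Cl)[N:7](C1CCC1)[CH2:8][CH2:1][CH:2]=[CH2:3]`? As drawn, from left to right, this step is a transfer of the allyl group from boron to the imine carbon within the adduct of an allylborane with an imine, over a ring of six, giving an aminoborane.

In the reactant `[CH2:1]=[CH:2][CH2:3][B-:4](Cl)(Cl)[N+:7](=[CH2:8])C1CCC1`, B4 carries a formal negative charge and bears two chlorine atoms, N7 and the allyl chain, attached through C3. N7 carries a formal positive charge and bears B4, the cyclobutyl group and, through a double bond, C8. C8 is an unsubstituted methylene end. C1 is the methylene end of the allyl chain and is double-bonded to C2.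

Which bonds change between these atoms? C1-C8 forms, joining the two methylene ends, and C3-B4 breaks. C2-C3 rises to a double bond. C1-C2 drops to a single bond, and N7-C8 drops to a single bond as well. The ring of six at the saddle point runs through C1, C2, C3, B4, N7 and C8, and its shape is a chair.

What is new in the product `[CH2:3]=[CH:2][CH2:1][CH2:8][N:7]([B:4](Cl)Cl)C1CCC1`? C8 now bears the allyl chain, attached at C1, with C3 as its methylene end. B4 is a neutral boron with three bonds, to two chlorine atoms and N7, and N7 is a neutral nitrogen bearing B4, C8 and the cyclobutyl group.

Counted from the reactant at its lowest located minimum: electronic energies, gas phase, geometries from B3LYP-D3(BJ)/def2-SVP throughout. This step's barrier is 7.5 kcal/mol at B3LYP-D3(BJ)/def2-SVP and 10.4 kcal/mol at ωB97M-V/def2-TZVP: it moves by +2.9 kcal/mol. In its class, 192 steps computed alike, the same change comes to +3.8 kcal/mol in the median and to between +2.8 kcal/mol and +4.7 kcal/mol in eight of ten: this step lies inside that span. What carries over to a next step computed alike is the barrier at B3LYP-D3(BJ)/def2-SVP plus the class's median, with an allowance of 1.0 kcal/mol, as an estimate of the barrier at ωB97M-V/def2-TZVP: it held in eight of ten or more of these steps. Left as they are, this step's two barriers are 2.9 kcal/mol apart; the median puts the sum at 11.3 kcal/mol, a distance of 0.9 kcal/mol: within the allowance. This step belongs to the 192 steps counted.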